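Here is the step on the board today: `CS[C:1](=[S:8])[O:4][C@@:7]1(c2cccnc2)CC[CH2:2]1>>CS[C:1]([SH:8])=[O:4].c1cncc([C:7]2=[CH:2]CC2)c1`. As drawn, from left to right, this step is a Chugaev elimination.

The forecaster thought that the thiocarbonyl sulfur S8 would reach back over the ester oxygen and take H2 from C2, in a cyclic arrangement of six atoms. Now read the drawing for yourself. H2-S8 forms, H2-C2 breaks and C7-O4 breaks. C7 carries O4, the pyridyl ring and two ring carbons, and C2 is one of those two. The ring around C7 holds four carbons.

How high should the climb be? The forecaster reasoned that a tertiary carbon carrying a pyridyl ring would weaken the carbon-oxygen bond and would stabilise the positive character building on C7. That should lower the barrier. The forecaster expected the four-membered ring to work the other way, with a new double bond costing more inside so small a ring. Conjugation of that double bond with the pyridyl ring should pay back part of the cost. The forecaster judged these influences against each other and named a figure for the barrier.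

And what should the transition state look like? The forecaster pictured H2 roughly midway in its transfer and the carbon-oxygen bond already much elongated. The forecaster concluded that the transition state would be central overall. It guessed a length for H2-C2 and another for H2-S8.

Now turn to the calculation. Unless something else is named, an energy here is an electronic energy at ωB97M-V/def2-TZVP on geometries from B3LYP-D3(BJ)/def2-SVP in the gas phase and a barrier is counted from the reactant at its lowest located minimum. What height does the climb come to? The calculation gives a 33.0 kcal/mol barrier at ωB97M-V/def2-TZVP//B3LYP-D3(BJ)/def2-SVP in the gas phase, in electronic energy, above the reactant at its lowest located minimum. The blind forecast of 33.0 kcal/mol for the barrier in electronic energy above the reactant at its lowest located minimum at ωB97M-V/def2-TZVP//B3LYP-D3(BJ)/def2-SVP in the gas phase is exactly the calculated value and counts as a hit. And the whole step, from start to finish? Here you have a reaction energy of 12.0 kcal/mol at ωB97M-V/def2-TZVP//B3LYP-D3(BJ)/def2-SVP in the gas phase, in electronic energy, between the separate, relaxed molecules of the two sides.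

Let us go to the geometry, beginning at C2. The optimised structure has H2-C2 measuring 1.10 Å at the reactant end of the path and H2-C2 measuring 1.15 Å at the transition state. The forecast of 1.35 Å for H2-C2 is 0.20 Å longer than the calculated value. Now look across at the sulfur side of H2, where you find H2-S8 measuring 2.06 Å and H2-S8 measuring 1.35 Å at the product end of the path. The blind forecast of 1.65 Å for H2-S8 at the transition state is 0.41 Å shorter than the calculated value. What about the carbon-oxygen bond? Its two values are C7-O4 measuring 1.46 Å at the reactant end of the path and C7-O4 measuring 2.27 Å at the transition state. The four atoms H2, C2, C7 and O4 define an angle H2-C2-C7-O4 of 28° at the transition state.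

Lengths are one measure, and bond orders are another. Charges are IAO charges and bond orders are Wiberg bond orders in the IAO basis, at B3LYP-D3(BJ)/def2-SVP. At the saddle point you read H2-S8 with a bond order of 0.17 at the transition state and H2-C2 with a bond order of 0.75. The bond order of C7-O4 at the transition state, 0.17, is smaller than that of H2-C2, 0.75. Elsewhere in the ring of six atoms you find C2-C7 with a bond order of 1.16 at the transition state, O4-C1 with a bond order of 1.54 and C1-S8 with a bond order of 1.31.

Where does the charge go? The oxygen shows O4 with a charge of -0.31 e at the reactant end of the path and O4 with a charge of -0.46 e at the transition state. The sulfur shows S8 with a charge of -0.19 e at the reactant end of the path and S8 with a charge of -0.24 e at the transition state.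

How far has each bond come? H2-S8 has covered 17% of the way to its product bond order, and H2-C2 has covered 21% of the way to its product bond order. C7-O4 has covered 80% of the way to its product bond order. On average the three forming and breaking bonds stand at 39% of their change in bond order. What about the sequence along the path? Along the path H2-C2 and H2-S8 change together, and along the path H2-C2 lags behind C7-O4. The path runs in one stage.

And the look of the transition state as a whole? The blind forecast that the transition state would be central does not hold: the saddle point is early.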